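Every bond survives this step, and the lactam ring, the cyclopropane ring with its two stereocentres and the ether chain all stay as drawn on both sides of it. The molecule is this one: `C1(C)(CC(N(C)c2[cH:3][c:8](-[c:2]3[c:6](ccc([C@H]4C[C@@H]4C(O)=O)[cH:9]3)[O:7]CC(F)(F)F)[c:1]([CH3:4])cc12)=O)C`. The bond C8-C2 joins two benzene rings, and the turn about this bond is the motion to follow. The ring holding C8 is fused to a six-membered lactam ring, which carries a methyl group on its nitrogen and a pair of methyl groups on a single carbon. The ring holding C2 carries a trifluoroethyl ether and a cyclopropane ring, and that cyclopropane bears a carboxylic acid. The step is the passage of two linked aromatic rings through a common plane. The ring atoms C1 and C3 flank C8, while C6 and C9 flank C2, which gives four positions to watch. Next to the axis, C1 bears a methyl group, C3 bears a hydrogen, C6 bears an ether oxygen and C9 bears a hydrogen. The source of both energies and geometries is OrbMol v2, a neural network potential.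

The drawing leaves several things open. How far from a shared plane do the rings lie at the start and at the end? Which atoms have to go by one another on the way through? Which contact comes tightest on each edge, and how far does H3 stand from O7? Does the axis bond stretch at the saddle point, and does the angle at C8 open? How tall is the climb, and do the two ends lie level?

The shape comes first. The twist of one ring against the other goes from about 60° at the start to 0° at the saddle and to about 60° at the end. At the saddle point the dihedral angle C1-C8-C2-C6 comes to 180°. Going through the plane brings C1 past C9 and C3 past C6. On the edge where C1 faces C9, the closest contact at the transition state is H4···H9 at 1.89 Å. At the saddle point, where C3 meets C6, H3···O7 is down to 1.94 Å. The axis and the angle beside it remain to be read. C8-C2 stands at 1.51 Å at the saddle point, against 1.49 Å at the start and 1.49 Å at the end. The potential imitates ωB97M-V in def2-TZVPD. The angle C3-C8-C2 keeps the value 119° from start to end.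

The energies follow. Barriers start from the starting minimum, in gas-phase electronic energy. The molecule makes a climb of 13.3 kcal/mol to the saddle point. The barrier is that of one initial conformer. End minus start comes to 0.2 kcal/mol, and the two count as level. The passage with C1 facing C6 was not computed.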